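The forecaster could see only the drawn structures, the list of bonds that change, and the level and medium of the calculation; no energy, length or bond order was available to it. The reactants are `N[C:5](=O)[CH:4]=[C:6]=[O:8]` and `[H][H]`, and the products are `N[CH:5]=O` and `[OH:8][C:6]#[CH:4]`. Read side by side, the two drawings fix the bookkeeping. C5-Ha forms and O8-Hb forms, while Hb-Ha breaks and C5-C4 breaks. The atoms Ha, Hb, O8, C6, C4 and C5 close a ring of six atoms at the saddle point, so every change belongs to one cyclic array.

From the structures the forecaster reasoned that the hydrogen molecule should be a poor partner for such a cyclic transfer. It thought that the bond between the two hydrogen atoms is strong and unpolarized, and that it would have to be stretched markedly before either new bond could repay the cost. The forecaster argued that the carbon of the amide group would take up a hydride-like hydrogen only reluctantly, and that the ketene oxygen would be a weak base for the proton-like one. The forecaster judged that the product side should also be unfavourable, since it held that the hydroxy-substituted alkyne is a tautomer of high energy. The forecaster concluded that the barrier should be high and that the transition state would look like the products. For the geometry it expected a strongly stretched bond between the hydrogen atoms, and it expected the new bond from oxygen to hydrogen to be still long.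

The geometry of the saddle point comes before the energies. The calculation gives lengths of 1.47 Å for C5-Ha and 1.38 Å for O8-Hb and 0.92 Å for Hb-Ha and 2.22 Å for C5-C4 at the transition state. How these lengths translate into bonding needs a definition: bond orders are Wiberg bond orders in the IAO basis and charges are IAO charges, at B3LYP-D3(BJ)/def2-SVP on the data set's geometries. For the two bonds that break, the bond order of C5-C4 at the transition state, 0.29, is smaller than that of Hb-Ha, 0.49. For the two bonds that form, the bond order of C5-Ha at the transition state, 0.39, is larger than that of O8-Hb, 0.31. The cumulene part of the ring takes part as well, and the calculation gives a C6-O8 bond order of 1.53 at the transition state and a C6-C4 bond order of 2.26. Expressed as shares of the change between the reactant and product pictures, Hb-Ha has made 51% of its change in bond order, and C5-C4 has made 69% of its change in bond order. On the forming side, C5-Ha has made 44% of its change in bond order, and O8-Hb has made 38% of its change in bond order. The overall measure follows: on average the four forming and breaking bonds stand at 50% of their change in bond order. The calculation also gives a synchronicity of 0.87 at the transition state. The charges describe how the hydrogen molecule is divided, with Ha with a charge of -0.05 e at the transition state and Hb with a charge of 0.18 e. The atoms of the breaking carbon-carbon bond appear as C5 with a charge of 0.45 e and C4 with a charge of -0.41 e.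

The energies need a convention: the level is B3LYP-D3/TZVP in the gas phase and the energies are given in electronic energy, unless something else is named; a barrier is counted from the separate reactants, each as the data set optimised it on its own. The energies are the RGD1 data set's own, at B3LYP-D3/TZVP; the set assigned the saddle point to this reaction with a trained classifier and reports no path followed from it at a DFT level; bond orders and charges are ours, at B3LYP-D3(BJ)/def2-SVP on the data set's geometries. For the forward direction the calculation gives a barrier of 78.5 kcal/mol in electronic energy at B3LYP-D3/TZVP in the gas phase (above the separate reactants, each as the data set optimised it on its own). The balance of the two sides is a reaction energy of 29.3 kcal/mol in electronic energy at B3LYP-D3/TZVP in the gas phase (between the molecules of the two sides, each as the data set optimised it on its own). For the back reaction the calculation gives a 49.2 kcal/mol reverse barrier in electronic energy at B3LYP-D3/TZVP in the gas phase (above the separate products, each as the data set optimised it on its own).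

The verdicts can now be taken item by item. On the height of the barrier, the blind forecast of 58.0 kcal/mol for the barrier in electronic energy at B3LYP-D3/TZVP in the gas phase (above the separate reactants, each as the data set optimised it on its own) came out 20.5 kcal/mol too low. On the bond from oxygen to hydrogen, the blind forecast of 1.30 Å for O8-Hb at the transition state came out 0.08 Å too short, which counts as a hit. On the bond of the hydrogen molecule, the forecast of 1.08 Å for Hb-Ha came out 0.16 Å too long. On the position of the saddle point between the two sides, the blind forecast that the transition state would be late does not hold: the transition state is central.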